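I start at the reactant end. Two separate molecules, and every bond stands as drawn. I write the step down: `C/[N+:9]([O-:7])=[CH:3]/c1cccs1.[CH:8]#[CH:2]>>C[N:9]1[O:7][CH:2]=[CH:8][C@H:3]1c1cccs1`. As drawn, from left to right, this step is a 1,3-dipolar cycloaddition of a nitrone to an alkyne.

I take the left side apart. The first molecule has a carbon-nitrogen double bond, C3 to N9. N9 bears a methyl group and a formal positive charge. O7 is bonded to N9 and bears a formal negative charge. C3 bears one hydrogen and the thiophene ring. The second molecule is the alkyne, with C8 and C2 joined by a triple bond and one hydrogen on each. That is all the left side has.

Now the right side. Two bonds form: C3-C8 and O7-C2. C3-N9 drops to a single bond. C8 and C2 stay joined, and the drawing now has a double bond between them. N9 and O7 stay joined too. The formal charges are gone from the drawing. I count the new ring of the drawn molecule: one nitrogen, one oxygen, three carbons, five atoms in all. The thiophene ring stays on C3, and the methyl group stays on N9.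

I have the bonds. Now I need numbers, and I fix my terms for them. The setting, unless another is named: electronic energy, B3LYP-D3(BJ)/def2-SVP, the gas phase, with a barrier measured from the complex of the two partners. The bond orders are of Wiberg's kind, in the IAO basis.

I follow the path from the reactant end, and I keep my eye on two pairs of atoms: C3 with C8, and O7 with C2. At 24% of the stretch of the path in which the bonds change, the electronic energy at B3LYP-D3(BJ)/def2-SVP in the gas phase is 17.6 kcal/mol above the complex of the two partners, with C3-C8 at 2.38 Å (bond order 0.17), O7-C2 at 2.20 Å (0.19).

I go on along the path. Where does the transition state lie? The transition state comes at 40% of the stretch of the path in which the bonds change. How high does it stand? The calculation finds a barrier of 20.8 kcal/mol at B3LYP-D3(BJ)/def2-SVP in the gas phase, in electronic energy, above the complex of the two partners. Beside it I put a barrier of 22.4 kcal/mol at ωB97M-V/def2-TZVP//B3LYP-D3(BJ)/def2-SVP in the gas phase, in electronic energy, above the complex of the two partners. How far have the two forming bonds come at that saddle point? Early or late is judged here by the bond orders: on average the two forming bonds have come 34% of their way at the transition state (early under 40%, late over 60%), which makes it early; the place on the way, in per cent of the stretch, is a second measure. I note the shape as well. The path runs in one stage.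

I turn to the stretch beyond the transition state. I read C3-C8 and O7-C2 once more. At 98% of the stretch of the path in which the bonds change, the electronic energy at B3LYP-D3(BJ)/def2-SVP in the gas phase is 25.4 kcal/mol below the complex of the two partners, with C3-C8 at 1.59 Å (bond order 0.94), O7-C2 at 1.44 Å (0.99). From the point at 98% of that stretch the energy has 9.1 kcal/mol yet to fall to the minimum at the product end of the path. The calculation gives a reaction energy of -34.5 kcal/mol at B3LYP-D3(BJ)/def2-SVP in the gas phase, in electronic energy, between the minima at the two ends of the path.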